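Note to self, start with what hangs where: in `O=[C:6]=[CH:4]F.BrC=[C:2]=[O:7]>>O=[C:6]1[C@H:4](F)/[C:2](=C/Br)[O:7]1` the fluorine sits on C4, right at a reacting atom, with one hydrogen beside it, and the bromine sits on the unlabelled end carbon of the other ketene, one atom along from the reacting C2.

The step drawn here, read from left to right, is a [2+2] cycloaddition of two ketenes to a 4-alkylidene beta-lactone (the diketene type).

The fluorine partner has C6 as its central carbon: C6 carries its own oxygen by a double bond and is joined to C4 by another double bond. The bromine partner is built around C2 and O7: C2 is its central carbon, with double bonds to O7 and to the bromine-bearing carbon. The two partners react across different double bonds. The fluorine partner uses its carbon-carbon double bond, C4-C6, and the bromine partner uses its carbon-oxygen double bond, C2-O7. The carbon-carbon double bond of the bromine partner stays in place through the step, and so does the carbonyl oxygen on C6. Two bonds form: C4-C2 joins the end carbon of the fluorine partner to the central carbon of the bromine partner, and C6-O7 joins the central carbon of the fluorine partner to the oxygen of the bromine partner. C4-C6 drops to a single bond, and C2-O7 drops to a single bond. New in the product is a four-membered ring of C6, C4, C2 and O7. C6 now bears the ring oxygen O7 beside its carbonyl oxygen, C4 keeps fluorine and hydrogen as a drawn stereocentre, and C2 bears O7 and the exocyclic double bond to the bromine-bearing carbon.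

Both barriers are electronic energies in the gas phase, counted from the separated molecules, on geometries from B3LYP-D3(BJ)/def2-SVP. +1.2 kcal/mol: by so much this step's barrier moves from B3LYP-D3(BJ)/def2-SVP, 8.4 kcal/mol, to B3LYP-D3(BJ)/def2-TZVP, 9.6 kcal/mol. For that change the class's median is +2.5 kcal/mol over 266 steps computed alike; eight of ten lie between +1.2 kcal/mol and +3.4 kcal/mol; this step lies at the lower edge of that span. For a next step of this class computed alike: add the class's median to the barrier at B3LYP-D3(BJ)/def2-SVP and allow for 1.3 kcal/mol: so near the sum came to the barrier at B3LYP-D3(BJ)/def2-TZVP in eight of ten or more of these steps. Held against this step: the sum, 10.9 kcal/mol, lies 1.3 kcal/mol from the barrier at B3LYP-D3(BJ)/def2-TZVP, 9.6 kcal/mol: inside the allowance.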